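The forecaster could see the drawing and what lay directly behind it, and we start where it started. On the board we write the reaction: `C/[CH:3]=[CH:8]/[CH:10]=[CH:5]\[CH:6]=[CH:1]/[CH2:9]C(F)(F)F>>C[CH2:3]\[CH:8]=[CH:10]/[CH:5]=[CH:6]\[CH:1]=[CH:9]/C(F)(F)F`. It also knew which bonds change, the level, the medium and what was being asked. It saw no number from the calculation: no energy, no distance, no charge.

Let us read the drawing together. C3 carries the methyl group and is joined by a double bond to C8. C9 is the saturated end of the chain. It carries H9 and the trifluoromethyl group, and a single bond joins it to C1. Walking along the chain from C3 we meet C8, C10, C5, C6, C1 and C9, seven carbons in all, with double and single bonds alternating as far as C1. In the step, H9-C9 breaks and H9-C3 forms. C8-C3, C5-C10 and C1-C6 drop to single bonds, while C10-C8, C6-C5 and C9-C1 rise to double bonds. The trifluoromethyl group ends up on a double bond, and the methyl end becomes an ethyl group.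

The step drawn here, read from left to right, is a [1,7]-sigmatropic hydrogen shift.

What can one reason from this alone? The forecaster pictured the chain coiling into a helix so that H9 could bridge C9 and C3 from opposite faces. It reasoned that an open chain could take up this coil at small cost. The forecaster argued that the cis geometry inside the chain would bring the two ends toward each other. It thought that the trifluoromethyl group would pull electron density from the bond to H9 and would make that bond cheaper to stretch. The forecaster concluded that all this should keep the barrier down. It judged the two sides to be close in energy. The forecaster reasoned that a concerted transfer between such sides should have its transition state roughly midway. It expected H9 to be shared between C9 and C3 at distances somewhat beyond a normal carbon-hydrogen bond. The forecaster argued that H9-C9 would be the shorter of the two because C9 would hold the hydrogen a little more tightly as it left.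

Now we leave the forecast and take the calculation one item at a time, beginning with the energies. Unless something else is named, an energy here is an electronic energy at ωB97M-V/def2-TZVP on geometries from B3LYP-D3(BJ)/def2-SVP in the gas phase, and a barrier is counted from the reactant at its lowest located minimum. For the step as a whole we have a reaction energy in electronic energy between the separate, relaxed molecules of the two sides at ωB97M-V/def2-TZVP//B3LYP-D3(BJ)/def2-SVP in the gas phase that comes to 5.7 kcal/mol. At this level the step is more uphill than the forecaster expected when it judged the sides close in energy. The climb from the reactant comes out as a barrier of 36.0 kcal/mol in electronic energy above the reactant at its lowest located minimum at ωB97M-V/def2-TZVP//B3LYP-D3(BJ)/def2-SVP in the gas phase. The blind forecast of 23.0 kcal/mol for the barrier in electronic energy above the reactant at its lowest located minimum at ωB97M-V/def2-TZVP//B3LYP-D3(BJ)/def2-SVP in the gas phase was 13.0 kcal/mol too low.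

Next we go to the saddle point itself. The path runs in one stage, and the saddle point carries a single imaginary frequency of 1318i cm-1. Of the stretching of the two forming and breaking bonds in the imaginary mode, H9-C9 makes up 53%.

Let us follow the hydrogen from the carbon it leaves. The reactant has an H9-C9 distance of 1.10 Å at the reactant end of the path, and the saddle point has an H9-C9 distance of 1.41 Å at the transition state. The forecast of 1.42 Å for H9-C9 was 0.01 Å too long, which counts as a hit.

On the receiving side, the saddle point has an H9-C3 distance of 1.31 Å, and the path ends with an H9-C3 distance of 1.11 Å at the product end of the path. The blind forecast of 1.46 Å for H9-C3 at the transition state was 0.15 Å too long. H9-C9 at the transition state, 1.41 Å, is longer than H9-C3, 1.31 Å. The forecaster's guess that H9-C9 would be the shorter does not hold.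

Distances are one measure, and for the electrons we need another. The charges are IAO charges and the bond orders are of Wiberg's kind, in the IAO basis, at B3LYP-D3(BJ)/def2-SVP. Around the hydrogen, the saddle point has H9-C3 with a bond order of 0.50 at the transition state and H9-C9 with a bond order of 0.40. Among the bonds drawn double in the reactant, the chain has C8-C3 with a bond order of 1.31, C5-C10 with a bond order of 1.41 and C1-C6 with a bond order of 1.46. Among the bonds drawn single there, it has C10-C8 with a bond order of 1.47, C6-C5 with a bond order of 1.41 and C9-C1 with a bond order of 1.34.

We still have the charges to look at, and we set each atom's two values side by side. H9 carries a charge of 0.16 e on H9 at the reactant end of the path and a charge of 0.15 e on H9 at the transition state. C9 carries a charge of -0.29 e on C9 at the reactant end of the path and a charge of -0.25 e on C9 at the transition state. C3 carries a charge of -0.11 e on C3 at the reactant end of the path and a charge of -0.17 e on C3 at the transition state.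

How far have the two bonds to H9 come? H9-C3 stands at 54% of its change in bond order, and H9-C9 stands at 57% of its change in bond order. The two forming and breaking bonds have made 56% of their change in bond order on average, with a synchronicity of 0.97 at the transition state. H9-C9 and H9-C3 are about equally far along at the transition state. That brings us to the look of the saddle point. The blind forecast that the transition state would be central holds: this is a central transition state.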